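Read the groups off the drawing: in `O=C(c1ccc([C:4]2=[CH:7][C:10](=[O:9])[C:2](=[O:8])[O:3]2)cc1)C(F)(F)F>>O=C(c1ccc([C:4]([CH:7]=[C:10]=[O:9])=[O:3])cc1)C(F)(F)F.[C-:2]#[O+:8]`, C4 carries a benzene ring with a trifluoroacetyl group para to it, C7 carries one hydrogen, and C10 and C2 each carry a carbonyl oxygen, O9 and O8 respectively. As drawn, from left to right, this step is a loss of carbon monoxide from a furan-2,3-dione to an alpha-oxoketene.

The starting material has a five-membered ring of four carbons and one oxygen. O3 is the ring oxygen, bonded to C4 on one side and to C2 on the other. C2 and C10 are neighbouring carbonyl carbons in the ring, and C10 is also bonded to C7, which shares the ring's carbon-carbon double bond with C4.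

On the product side there are two separate molecules. One is the open-chain alpha-oxoketene, in which C4 is a ketone carbon bearing the aryl group, with O3 as its carbonyl oxygen. The other is carbon monoxide, made up of C2 and O8 and drawn with a negative charge on C2 and a positive charge on O8.

Two bonds break as drawn, O3-C2 and C2-C10, and both of them are bonds to C2. No pair of atoms gets a bond that it lacked in the reactant. O3-C4 rises to a double bond. C7-C4 drops to a single bond. C10-C7 rises to a double bond, and C10 then carries double bonds to both C7 and O9. C2-O8 is drawn double in the reactant and triple in carbon monoxide.

Each reaction energy is taken between the separate, relaxed molecules of the two sides; both levels are run on one set of geometries, from B3LYP-D3(BJ)/def2-SVP; the comparison is of electronic energies in the gas phase. This step's reaction energy is 21.5 kcal/mol at B3LYP-D3(BJ)/def2-SVP and 13.4 kcal/mol at ωB97M-V/def2-TZVP: the reaction energy shifts by -8.1 kcal/mol. Among the 350 steps counted for this class, shifts run from -8.7 kcal/mol to -6.3 kcal/mol in eight cases of ten, with a median of -8.0 kcal/mol; among those counted, this step lies inside that span. Given a further step of the class, the class's rule gives that step's reaction energy at ωB97M-V/def2-TZVP as the one at B3LYP-D3(BJ)/def2-SVP less 8.0 kcal/mol, give or take 1.7 kcal/mol (how far that span reaches from its median); such a margin covers the move from one level to the other and says nothing of the error left at the second. This step by the rule: 21.5 kcal/mol less 8.0 kcal/mol comes to 13.5 kcal/mol, against 13.4 kcal/mol at ωB97M-V/def2-TZVP; the two values lie 0.1 kcal/mol apart, inside the margin.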